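The reaction as drawn, `c1ccc(O[C:10]([CH:5]=[C:8]=[O:2])=[O:3])cc1.C1CC1[CH:4]=[O:9]>>c1ccc(O[C:10]2=[CH:5][C:8](=[O:2])[O:9][C@@H:4](C3CC3)[O:3]2)cc1`, places a phenoxy group on C10 and a cyclopropyl ring on C4. The step drawn here, read from left to right, is a [4+2] cycloaddition of an alpha-oxoketene with a carbonyl compound to a 1,3-dioxin-4-one. One molecule is a ketene: O2, C8 and C5 form its cumulated chain, and C5 bears one hydrogen and is bonded to C10. C10 is the carbonyl carbon of a phenyl ester, carrying the carbonyl oxygen O3 and the phenoxy oxygen. Read along the chain, O3, C10, C5 and C8 make a four-atom unit with a double bond at each end, one between O3 and C10 and one between C5 and C8, and C8 carries a second double bond, to O2. The other molecule is cyclopropanecarbaldehyde: C4 is the aldehyde carbon, doubly bonded to O9, and it bears one hydrogen and the cyclopropyl ring. O3-C4 forms between the carbonyl oxygen of the ester and the aldehyde carbon, and C8-O9 forms between the ketene carbon and the aldehyde oxygen. In the same step, O3-C10, C5-C8 and C4-O9 each drops to a single bond, and C10-C5 rises to a double bond. No bond of the phenyl ring or of the cyclopropyl ring stands among those that change. The product carries a new six-membered ring of O3, C10, C5, C8, O9 and C4. C10 bears the phenoxy group on the ring carbon-carbon double bond, C8 bears O2 as its carbonyl oxygen and O9 as a ring oxygen, and C4 bears O3, O9, a hydrogen and the cyclopropyl ring, with one configuration drawn at this new stereocentre. Electronic energies in the gas phase, barriers from the complex of the two partners; both levels on geometries from B3LYP-D3(BJ)/def2-SVP. The barriers here count from the complex to which the two molecules first bind: at B3LYP-D3(BJ)/def2-SVP it lies 8.8 kcal/mol below them, and from them the barrier would read -0.8 kcal/mol, a negative number. The depth of the complex is no sharp number here: in a double-zeta basis close partners borrow each other's basis functions, and that lowers both the complex and the transition state by a few kcal/mol against the separated molecules. The barrier of this step: 8.0 kcal/mol at B3LYP-D3(BJ)/def2-SVP; 11.1 kcal/mol at ωB97M-V/def2-TZVP; the move, +3.1 kcal/mol. Of its class 248 steps are computed alike: for them that move has a median of +3.2 kcal/mol, and eight of ten lie between +2.1 kcal/mol and +3.8 kcal/mol: this step lies inside that span. Add the class's median to a barrier at B3LYP-D3(BJ)/def2-SVP: in eight of ten or more of these steps the sum lay within 1.1 kcal/mol of the barrier at ωB97M-V/def2-TZVP; on a next step of the class allow for as much. For this step too the sum came within the allowance: 11.2 kcal/mol, 0.1 kcal/mol from its barrier at ωB97M-V/def2-TZVP; without the median added the miss is 3.1 kcal/mol; this step is itself among the 248 steps counted.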